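`O=[N+]([O-])c1ccc([N:5]=[N+:9]=[N-:8])cc1.O=C[CH:1]=[CH2:7]`

Read from the drawing, the azide `[N-:8]=[N+:9]=[N:5]c1ccc([N+](=O)[O-])cc1` is common to both reactions: N5 carries the para-nitrophenyl ring, N9 stands in the middle of the chain and N8 is its free end. The two vinyl partners differ in the group on C1: `[CH2:7]=[CH:1]C=O` carries a formyl group and `[CH2:7]=[CH:1][Se]C` a methylseleno group, while C7 is a methylene end in both. The formyl member is drawn as `O=[N+]([O-])c1ccc([N:5]=[N+:9]=[N-:8])cc1.O=C[CH:1]=[CH2:7]>>O=C[C@@H:1]1[N:8]=[N:9][N:5](c2ccc([N+](=O)[O-])cc2)[CH2:7]1`, and the methylseleno member as `O=[N+]([O-])c1ccc([N:5]=[N+:9]=[N-:8])cc1.C[Se][CH:1]=[CH2:7]>>C[Se][C@H:1]1[N:8]=[N:9][N:5](c2ccc([N+](=O)[O-])cc2)[CH2:7]1`. In each, N5-C7 and N8-C1 form, C7-C1 and N5-N9 drop to single bonds, and a ring of five atoms closes. The one change thus sits directly on C1, an atom that takes up a new bond. In both products N8 is bound to C1 and N5 to C7, with the aryl-bearing nitrogen at the methylene end.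

The forecaster reasoned that the nitro group would make the azide electron-poor. It thought that a formyl group on C1 would polarise the double bond and make C7 the electrophilic site. N5 was thought to be the donor end of the azide, and the forecaster judged that its bond to C7 would pair the polarities well. For the methylseleno member it expected a polarisable donor that would make C7 nucleophilic. The forecaster reasoned that the polarities would then be crossed on the drawn path. It also expected the large selenium atom to stand in the way of the new bond at C1. The forecaster concluded that the formyl member would have the lower barrier, and it put a figure on the gap.

Unless something else is named, an energy here is an electronic energy at ωB97M-V/def2-TZVP on geometries from B3LYP-D3(BJ)/def2-SVP in the gas phase and a barrier is counted from the separated molecules. The blind forecast that the formyl member would have the lower barrier holds: the barrier in electronic energy above the separated molecules at ωB97M-V/def2-TZVP//B3LYP-D3(BJ)/def2-SVP in the gas phase for the methylseleno member, 20.7 kcal/mol, is higher than that for the formyl member, 17.2 kcal/mol. On the size of the gap, the blind forecast of 3.0 kcal/mol for the gap by which the formyl member would lie below the other, both barriers taken in electronic energy above the separated molecules at ωB97M-V/def2-TZVP//B3LYP-D3(BJ)/def2-SVP in the gas phase, came out 0.5 kcal/mol too small, which counts as a hit. From one member to the other, the barrier in electronic energy above the separated molecules at ωB97M-V/def2-TZVP//B3LYP-D3(BJ)/def2-SVP in the gas phase of the methylseleno member lies 3.5 kcal/mol above that of the formyl member.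

The transition states come next. The bond at the carbon that carries the varied group is N8-C1, and the bond at the methylene end is N5-C7. The bond orders are of Wiberg's kind, in the IAO basis, at B3LYP-D3(BJ)/def2-SVP. On these two bonds, the two members are about the same in the mean share of their change in bond order that the two forming bonds have made, the share of its change in bond order that N5-C7 has made and the share of its change in bond order that N8-C1 has made, all at the transition state. For the place of the saddle point on the path, the transition state is early in both members. On how evenly the two new bonds change, the synchronicity at the transition state of the methylseleno member, 0.99, is larger than that at the transition state of the formyl member, 0.89.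

Where does each step end? The reaction energy in electronic energy between the separate, relaxed molecules of the two sides at ωB97M-V/def2-TZVP//B3LYP-D3(BJ)/def2-SVP in the gas phase for the methylseleno member, -31.2 kcal/mol, is lower than that for the formyl member, -28.7 kcal/mol. At the level of the geometries themselves, the barrier in electronic energy above the separated molecules at B3LYP-D3(BJ)/def2-SVP in the gas phase for the methylseleno member, 14.3 kcal/mol, is higher than that for the formyl member, 10.9 kcal/mol.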